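Start with what you can read off this drawing: `FC(F)(F)[C:2]#[N+:3][N-:4]c1ccccc1.c1coc([CH:1]=[O:6])n1>>FC(F)(F)[C:2]1=[N:3][N:4](c2ccccc2)[C@H:1](c2ncco2)[O:6]1`. Along the chain C2, N3, N4 you find a trifluoromethyl group on C2 and a phenyl ring on N4. The carbonyl carbon C1 carries a hydrogen and an oxazole ring, and O6 is the carbonyl oxygen. Partner A is `FC(F)(F)[C:2]#[N+:3][N-:4]c1ccccc1`, which bears C2, N3 and N4, and partner B is `[O:6]=[CH:1]c1ncco1`, which bears C1 and O6.

As drawn, from left to right, this step is a 1,3-dipolar cycloaddition of a nitrile imine to a carbonyl group.

What has to change? Two bonds form, C2-O6 and N4-C1, and a ring closes through C2, N3, N4, C1 and O6. C2-N3 is drawn triple on the left and double on the right, and O6-C1 drops to a single bond. That leaves you with some open questions. How long are the new bonds at the transition state? Which of them has come further? Which partner gives electrons, and what does it cost to bend each partner into shape?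

Take the transition state. The reacting atoms form a ring of five atoms there, and the optimised structure has C2-O6 at 2.01 Å and N4-C1 at 2.31 Å at the transition state. For comparison, the product has C2-O6 at 1.36 Å at the product end of the path and N4-C1 at 1.47 Å.

How far has each bond come? To answer that, note that by bond order is meant the Wiberg bond order in the IAO basis, by charge the IAO charge, at B3LYP-D3(BJ)/def2-SVP. The saddle point has a bond order of 0.28 for C2-O6 at the transition state and a bond order of 0.23 for N4-C1. C2-O6 has covered 27% of the way to its product bond order, and N4-C1 has covered 23% of the way to its product bond order. At the transition state, C2-O6 and N4-C1 are about equally far along. On average the two forming bonds stand at 25% of their change in bond order at the transition state, and the transition state is early. The path runs in one stage.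

And the bonds that give up order? The same structure holds a bond order of 2.06 for C2-N3 at the transition state, a bond order of 1.58 for O6-C1 and a bond order of 1.40 for N3-N4.

Now, which way do the electrons go? Partner A has given up 0.10 e of charge at the transition state, and partner B has taken up 0.10 e of charge at the transition state.

We turn to energies, and here unless the sentence names something else, read every energy as electronic energy at PBE0-D3(BJ)/def2-TZVP on geometries from B3LYP-D3(BJ)/def2-SVP in the gas phase and every barrier as measured from the separated molecules. What do you pay to bend the partners? In the calculation, the electronic distortion energy of partner B at B3LYP-D3(BJ)/def2-SVP in the gas phase, 2.8 kcal/mol, is smaller than that of partner A, 15.5 kcal/mol. Opposite that cost, you find an electronic interaction energy of -17.3 kcal/mol between the two distorted partners at the transition state at B3LYP-D3(BJ)/def2-SVP in the gas phase.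

How high is the barrier, then? Computed across several methods, the barrier in electronic energy above the separated molecules in the gas phase, always with the saddle point and the minima on both sides as optimised at B3LYP-D3(BJ)/def2-SVP, comes to 4.2 kcal/mol at M06-2X/6-31G(d), 5.1 kcal/mol at ωB97M-V/def2-TZVP, 5.7 kcal/mol at ωB97X-D/6-311+G(d,p) and 4.2 kcal/mol at PBE0-D3(BJ)/def2-TZVP.

And where does the step end? You arrive at a reaction energy that comes to -53.8 kcal/mol in electronic energy between the separate, relaxed molecules of the two sides at PBE0-D3(BJ)/def2-TZVP//B3LYP-D3(BJ)/def2-SVP in the gas phase.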